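What does "the barrier" of the step between this alpha-oxoketene and this carbonyl compound amount to, and how does the number depend on the kind of energy quoted?

The structures as drawn are `c1ccc(O[C:1]([CH:7]=[C:10]=[O:6])=[O:5])cc1.C[C:4](C(F)F)=[O:9]>>C[C@:4]1(C(F)F)[O:5][C:1](Oc2ccccc2)=[CH:7][C:10](=[O:6])[O:9]1`. In `[O:6]=[C:10]=[CH:7][C:1](=[O:5])Oc1ccccc1`, C10 ends the ketene unit and carries O6. Its neighbour C7 bears one hydrogen and is joined to C1, which holds the carbonyl oxygen O5 and a phenoxy group. In `C[C:4](=[O:9])C(F)F`, the carbonyl carbon C4 carries a methyl group and a difluoromethyl group beside O9. Two bonds form, O5-C4 and C10-O9. The product `C[C@@:4]1(C(F)F)[O:9][C:10](=[O:6])[CH:7]=[C:1](Oc2ccccc2)[O:5]1` holds a six-membered ring. Across the step C4-O9 drops to a single bond, as do O5-C1 and C7-C10, while C1-C7 rises to a double bond. As drawn, from left to right, this step is a [4+2] cycloaddition of an alpha-oxoketene with a carbonyl compound to a 1,3-dioxin-4-one.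

How high does the saddle point stand above the separated molecules? What becomes of that height as zero-point energy, enthalpy and free energy are taken in turn? And what does the choice of standard state do?

To begin the answer, the level is ωB97M-V/def2-TZVP//B3LYP-D3(BJ)/def2-SVP in the gas phase and the energies are given in electronic energy, unless something else is named; a barrier is counted from the separated molecules. The calculation finds a 5.3 kcal/mol barrier in electronic energy above the separated molecules at ωB97M-V/def2-TZVP//B3LYP-D3(BJ)/def2-SVP in the gas phase. Zero-point energy enters next: going from electronic energy to electronic energy with zero-point energy at B3LYP-D3(BJ)/def2-SVP in the gas phase raises the barrier, counted from the separated molecules, by 1.7 kcal/mol. The same saddle point then carries a 7.0 kcal/mol barrier in electronic energy with zero-point energy above the separated molecules at ωB97M-V/def2-TZVP//B3LYP-D3(BJ)/def2-SVP in the gas phase. Enthalpy is the next kind, and going from electronic energy to enthalpy at B3LYP-D3(BJ)/def2-SVP in the gas phase moves the barrier, counted from the separated molecules, by 0.9 kcal/mol, which counts as about the same. The matching figure is a 6.2 kcal/mol barrier in enthalpy above the separated molecules at ωB97M-V/def2-TZVP//B3LYP-D3(BJ)/def2-SVP in the gas phase. Free energy comes after that: going from electronic energy to free energy (harmonic, 1 atm) at B3LYP-D3(BJ)/def2-SVP in the gas phase raises the barrier, counted from the separated molecules, by 15.9 kcal/mol. This kind gives a 21.2 kcal/mol barrier in free energy (harmonic, 1 atm) above the separated molecules at ωB97M-V/def2-TZVP//B3LYP-D3(BJ)/def2-SVP in the gas phase. With the low modes treated after Grimme, the calculation arrives at a 21.7 kcal/mol barrier in free energy (low modes after Grimme, 1 atm) above the separated molecules at ωB97M-V/def2-TZVP//B3LYP-D3(BJ)/def2-SVP in the gas phase.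

The standard state of a free energy names the concentration of each dissolved species to which that free energy refers. For the harmonic treatment, this reference gives a 19.3 kcal/mol barrier in free energy (harmonic, 1 M) above the separated molecules at ωB97M-V/def2-TZVP//B3LYP-D3(BJ)/def2-SVP in the gas phase. For the Grimme treatment, it gives a 19.8 kcal/mol barrier in free energy (low modes after Grimme, 1 M) above the separated molecules at ωB97M-V/def2-TZVP//B3LYP-D3(BJ)/def2-SVP in the gas phase.

The last point is where the step leads. The step shows a -11.9 kcal/mol reaction energy in electronic energy between the minima at the two ends of the path at B3LYP-D3(BJ)/def2-SVP in the gas phase. It has a -13.3 kcal/mol reaction energy in electronic energy between the minima at the two ends of the path at ωB97M-V/def2-TZVP//B3LYP-D3(BJ)/def2-SVP in the gas phase.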